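`COC(=O)c1cn[c:3]([N:6]=[N+:1]=[N-:2])[n:4]c1`

The six-membered ring of the starting material holds two nitrogens and carries two groups. An azide group stands on C3, and a methyl ester group stands on the ring carbon opposite C3. C3 lies between the two ring nitrogens, so the ring atom N4 is a direct neighbour of the carbon that bears the azide. The azide chain runs from N6, bonded to C3, through the central N1 to the terminal N2. The step as drawn is `COC(=O)c1cn[c:3]([N:6]=[N+:1]=[N-:2])[n:4]c1>>COC(=O)c1cn[c:3]2[n:6][n:1][n:2][n:4]2c1`. As drawn, from left to right, this step is an azide-tetrazole ring closure. The product has a five-membered ring fused to the six-membered one. The one new bond is N4-N2, which forms between the end of the chain and the ring nitrogen. The other two bonds to watch are C3-N6 and N1-N2, and the drawn structures break neither.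

The forecaster reasoned that the ring and the ester group would reduce the availability of the lone pair on N4 and would slow the closure. It reasoned that the same ring would make the azide nitrogens more electrophilic and would partly compensate. Bending the azide should cost energy, and the forecaster mistakenly assumed that the azide would give up its conjugation with the ring through N6 and so add to the barrier, though N6 in fact stays conjugated with the ring. The forecaster judged that the closure should lose little entropy, since only one molecule would be involved. The forecaster thought that rehybridization of the azide would drive the closure and that the forming bond would be fairly advanced at the transition state. It reasoned that the small size of nitrogen and a ready engagement of its lone pairs would make the forming bond a little shorter than in closures onto carbon.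

What does the saddle point look like? The optimised structure has N4-N2 at 1.94 Å at the transition state, and the path ends with N4-N2 at 1.35 Å at the product end of the path. The blind forecast of 1.98 Å for N4-N2 at the transition state came out 0.04 Å too long, which counts as a hit. Charges are IAO charges and bond orders are Wiberg bond orders in the IAO basis, at B3LYP-D3(BJ)/def2-SVP. The same structure carries an N4-N2 bond order of 0.47 at the transition state, beside a C3-N6 bond order of 1.24 and an N1-N2 bond order of 2.09. N4-N2 has made 39% of its change in bond order, and the transition state is early. The saddle point has a single imaginary frequency of 302i cm-1, and the path has a single stage.

How high is the climb? Unless something else is named, an energy here is a free energy (low modes after Grimme, 1 M) at ωB97M-V/def2-TZVP on geometries from B3LYP-D3(BJ)/def2-SVP in the gas phase, and a barrier is counted from the reactant at its lowest located minimum. On the geometries optimised at B3LYP-D3(BJ)/def2-SVP, the saddle point's and those of the minima on both sides, the barrier in free energy (low modes after Grimme, 1 M) above the reactant at its lowest located minimum in the gas phase comes to 24.8 kcal/mol at B3LYP-D3(BJ)/def2-SVP, 24.7 kcal/mol at B3LYP-D3(BJ)/def2-TZVP, 27.7 kcal/mol at M06-2X/def2-TZVP, 24.1 kcal/mol at PBE0-D3(BJ)/def2-TZVP and 24.2 kcal/mol at ωB97M-V/def2-TZVP. The blind forecast of 21.0 kcal/mol for the barrier in free energy (low modes after Grimme, 1 M) above the reactant at its lowest located minimum at ωB97M-V/def2-TZVP//B3LYP-D3(BJ)/def2-SVP in the gas phase came out 3.2 kcal/mol too low. What of a surrounding medium? Going from the gas phase to the SMD (solvation model based on density) continuum model of acetonitrile at B3LYP-D3(BJ)/def2-SVP, in electronic energy, lowers the barrier, counted from the reactant at its lowest located minimum, by 2.6 kcal/mol. Going from the gas phase to the SMD (solvation model based on density) continuum model of toluene at B3LYP-D3(BJ)/def2-SVP, in electronic energy, lowers the barrier, counted from the reactant at its lowest located minimum, by 1.5 kcal/mol. Where does the step end? The closure comes with a reaction energy in free energy (low modes after Grimme, 1 M) between the separate, relaxed molecules of the two sides at ωB97M-V/def2-TZVP//B3LYP-D3(BJ)/def2-SVP in the gas phase that comes to 3.4 kcal/mol.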